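The bonds to be made and broken carry their labels in `O1[C@H](CO)[C@@H](C[C@H]1n1c(=O)[nH]c(=O)c(n1)[CH:9]=[O:5])O.C1CC[N:7]([C:8]2=[CH:10]CCCC2)[C@@H]1[C:1]([OH:4])=O>>[OH:5][C@@H:9](c1nn(c(=O)[nH]c1=O)[C@H]1O[C@@H]([C@H](O)C1)CO)[C@H:10]1CCCC/[C:8]1=[N+:7]1/[C@H]([C:1]([O-:4])=O)CCC1`. C9-C10 forms, O5-H4 forms and H4-O4 breaks. In the reactants H4 is bonded to O4 of the carboxylic acid group of the cyclohexanone proline enamine, while C9 and O5 are the aldehyde carbon and oxygen of the substrate. The drawing shows further changes: C8-C10 becomes single, N7-C8 rises to a double bond and O5-C9 falls to a single bond. The product carries a positive charge on N7 and a negative charge on O4. The drawing shows an addition of a proline enamine to an aldehyde.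

A careful reader asks what a barrier for this step has to specify. How high is it? In which kind of energy is that height given, and from which zero is it counted? Any figure needs its convention: energies are gas-phase electronic energy, measured from the separated molecules, save where noted. The source of both geometries and energies is the neural network potential OrbMol v2. The calculation shows a 2.1 kcal/mol barrier in electronic energy above the separated molecules. The path was traced from a single starting conformer.

That figure is bare electronic energy, with the vibrations left out. What becomes of it once they count? The treatment of low modes after Grimme gives each vibration an entropy between that of a harmonic oscillator and that of a free rotor, nearer the rotor the softer the vibration, and leaves zero-point energy and enthalpy harmonic. The same saddle point carries an 18.4 kcal/mol barrier in free energy (low modes treated after Grimme, 298 K, 1 atm) above the isolated molecules. On the scale of free energy, the barrier from the separate molecules stands 16.3 kcal/mol higher than in electronic energy.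

The separate molecules are one zero, but the two partners also form a minimum of their own. What number belongs to that second zero? Here the saddle point carries a 15.1 kcal/mol barrier in electronic energy above the partners' complex. The electronic barrier is 13.0 kcal/mol higher from the partners' complex than from the isolated molecules. Its counterpart among the free energies is a 16.0 kcal/mol barrier in free energy above the complex of the two partners.

Where does the step lead? It has a reaction energy that comes to 3.8 kcal/mol in electronic energy between the path's two minima (counted from the reactants' complex, not from the separate molecules). The potential stands in for ωB97M-V with def2-TZVPD. To agree with DFT on like steps, the energy of the saddle point was lowered by three tenths of a kcal/mol. Zero-point energy is left out of the electronic energies, and a hydrogen moves in this step.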